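Two bonds have to be made between the labelled atoms of `Cl[C:5]#[N+:1][O-:7].C[C:4](C(F)(F)F)=[O:6]>>C[C@@:4]1(C(F)(F)F)[O:7][N:1]=[C:5](Cl)[O:6]1`: C5-O6 and O7-C4. As drawn, from left to right, this step is a 1,3-dipolar cycloaddition of a nitrile oxide to a carbonyl group. In the nitrile oxide `[O-:7][N+:1]#[C:5]Cl`, C5 carries the chlorine and is triply bonded to N1; N1 bears the positive formal charge, and O7, singly bonded to it, bears the negative one. The carbonyl partner `C[C:4](=[O:6])C(F)(F)F` is a ketone: its carbonyl carbon C4 carries a methyl group and a trifluoromethyl group and is doubly bonded to O6. The carbon end of the nitrile oxide, C5, takes the carbonyl oxygen O6, and its oxygen end, O7, takes the carbonyl carbon C4. Nothing breaks outright as drawn: C5-N1 drops to a double bond and O6-C4 drops to a single bond. The product `C[C@@:4]1(C(F)(F)F)[O:7][N:1]=[C:5](Cl)[O:6]1` holds a five-membered ring of C4, O7, N1, C5 and O6, and it bears no formal charges. Its C4 now has four different substituents, the methyl group, the trifluoromethyl group, O6 and O7, and is drawn with one configuration. Every barrier here is an electronic energy at B3LYP-D3(BJ)/def2-SVP; each barrier stands above the separated molecules; nothing was optimised in a solvent model: the gas-phase geometries are kept, and the energy in such a model is computed on them as they are. For this step the calculation gives a barrier of 4.4 kcal/mol in the gas phase and of 7.1 kcal/mol in a conductor-like polarizable continuum model of acetonitrile; that makes a shift of +2.7 kcal/mol. Taking the 72 counted steps of the class together, the barrier shifts by a median of +2.8 kcal/mol, in eight of ten steps by +2.3 kcal/mol to +3.5 kcal/mol; this step belongs to those counted and lies within that span. Should a further step of the class come up, its barrier in the gas phase plus 2.8 kcal/mol stands for the one in the conductor-like model of acetonitrile, plus or minus 0.7 kcal/mol (so far does the span reach from its median); the margin tells how well the one medium's barrier can stand in for the other's, nothing on the continuum model's accuracy. This step's barrier by the rule is 4.4 kcal/mol plus 2.8 kcal/mol, which is 7.2 kcal/mol; the barrier computed in the conductor-like model of acetonitrile is 7.1 kcal/mol, so that 0.1 kcal/mol lies between the two, inside the margin; with nothing added the gap would be 2.7 kcal/mol.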